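What has to be in place at the top of the climb for this open chain to become a ring? The step as drawn is `c1ccc([C:8]#[N+:1][N-:5][C:6](C2CC2)=[CH2:4])cc1>>c1ccc([C:8]2=[N:1][N:5]=[C:6](C3CC3)[CH2:4]2)cc1`. As drawn, from left to right, this step is a 1,5-electrocyclisation of an N-vinyl nitrile imine.

Read the left side along the chain. C8 carries the phenyl group and is drawn triple to N1, which bears a formal plus charge. N1 is joined to N5, which bears a formal minus charge. N5 is joined to C6, and C6 carries the cyclopropyl group and a double bond to the methylene end, C4. The right side holds a new ring of five atoms and no formal charges. Its members are C8, N1, N5, C6 and C4. Only one bond has to form, C8-C4, and none has to break. The phenyl group stands on one end of that bond, and the cyclopropyl group on the atom next to the other end. The rest is a reshuffling of bonds that already exist: N5-C6 rises to a double bond, C6-C4 drops to a single bond, and C8-N1 is drawn double on the right.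

Three things stay open. How much of C8-C4 exists at the saddle point? Have the other bonds moved with it? Has charge shifted between the two carbons that meet? None of this can be read off a drawing, and each needs a number.

Bond orders are Wiberg bond orders in the IAO basis and charges are IAO charges, at B3LYP-D3(BJ)/def2-SVP.

A saddle point needs proof of its own, and the optimised structure has a single imaginary frequency of 424i cm-1. What is the distance across the gap there? The structure shows C8-C4 at 2.41 Å at the transition state, set against C8-C4 at 1.51 Å at the product end of the path. A distance alone leaves open how much bond exists. The calculation assigns a bond order of 0.31 for C8-C4 at the transition state, and C8-C4 stands at 27% of its change in bond order.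

What of the bonds around it? At C6 the same structure has a bond order of 1.53 for C6-C4 and a bond order of 1.28 for N5-C6. Toward the nitrogen end stand a bond order of 1.97 for C8-N1 and a bond order of 1.36 for N5-N1.

Now the charge question. On one side of the gap the calculation has C8 with a charge of 0.05 e at the reactant end of the path and C8 with a charge of 0.04 e at the transition state. The other side shows C4 with a charge of -0.39 e at the reactant end of the path and C4 with a charge of -0.39 e at the transition state.

Where does this structure lie between the two ends? The transition state is early. Does anything stand between the ends, a resting point along the way? The path runs in one stage.

Only now can the height be asked. Unless something else is named, an energy here is an electronic energy at ωB97M-V/def2-TZVP on geometries from B3LYP-D3(BJ)/def2-SVP in the gas phase, and a barrier is counted from the minimum at the reactant end of the path. The calculation gives a barrier in electronic energy above the minimum at the reactant end of the path at ωB97M-V/def2-TZVP//B3LYP-D3(BJ)/def2-SVP in the gas phase that comes to 13.1 kcal/mol. And where does the step end, once the ring stands? The ring closure comes out with a -51.7 kcal/mol reaction energy in electronic energy between the minima at the two ends of the path at ωB97M-V/def2-TZVP//B3LYP-D3(BJ)/def2-SVP in the gas phase.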